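Bonds to make and break, labels on the reacting atoms: `[BH3-:3][NH3+:4].c1cncc([C:6](C2CC2)=[O:9])c1>>[BH2:3][NH2:4].c1cncc([C@H:6](C2CC2)[OH:9])c1`. As drawn, from left to right, this step is a transfer of two hydrogens from an amine borane to a carbonyl group. H4-O9 and H3-C6 form, and H4-N4 and B3-H3 break. The first molecule is ammonia borane, with B3 bound to N4. B3 carries H3 and two further hydrogens, N4 carries H4 and two further hydrogens, and the drawing puts a formal negative charge on B3 and a formal positive charge on N4. The second molecule is a ketone. Its carbonyl carbon C6 bears a cyclopropyl ring and a pyridine ring, and one ring carbon separates the pyridine attachment point from the ring nitrogen. H3 passes from B3 to C6, and H4 passes from N4 to O9. C6-O9 drops to a single bond, and O9 ends as a hydroxyl oxygen carrying the former H4. C6 ends with four different substituents, and the alcohol is drawn as one enantiomer. The other product is aminoborane, with B3 and N4 each carrying two hydrogens and neither carrying a formal charge. The geometries are those optimised in the gas phase, and a solvent model enters by single-point energies on them; the zero of every barrier is the separated molecules; the level is B3LYP-D3(BJ)/def2-SVP throughout, and the kind of energy is electronic. This step's barrier stands at 3.4 kcal/mol in the gas phase and at 12.5 kcal/mol in a conductor-like polarizable continuum model of acetonitrile: the change of medium shifts the barrier by +9.1 kcal/mol. Looking at all 62 counted steps of this class, the barrier shifts by a median of +9.6 kcal/mol, in eight of ten steps by +8.3 kcal/mol to +10.7 kcal/mol; this step is one of the counted; it lies within that span. If a further step of this class is in question, add 9.6 kcal/mol to the value in the gas phase, and the result estimates that step's barrier in the conductor-like model of acetonitrile, the margin being 1.3 kcal/mol, the span's greatest distance from the median; the margin speaks of the shift alone and leaves open whether the continuum model is right. Taking this step as the case, 3.4 kcal/mol plus 9.6 kcal/mol is 13.0 kcal/mol, and the calculation in the conductor-like model of acetonitrile has 12.5 kcal/mol, so that 0.5 kcal/mol lies between the two, inside the margin; had nothing been added, 9.1 kcal/mol would lie between the two.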